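`C[CH:5]=[O:8].[H]/N=C(\N)C[CH:2]=C`

The ring of atoms in which the bonds change at the saddle point has four members, C2, H2, O8 and C5, and they belong to this reaction: `C[CH:5]=[O:8].[H]/N=C(\N)C[CH:2]=C>>[H]/N=C(\N)C[C:2](=C)[CH:5](C)[OH:8]`. The bonds that change in this step: a carbon-carbon bond forms, a hydrogen-oxygen bond forms, a carbon-hydrogen bond breaks and a carbon-oxygen double bond becomes a single bond; the members of its class, steps that start from two molecules, drawn from a public data set and recomputed here, share this pattern. Of a structure only the changing bonds, and which of them have an atom in common, decide on membership; 10 non-hydrogen atoms is the largest member's size.

One molecule is acetaldehyde. Its carbonyl carbon C5 carries a methyl group and a hydrogen, and its double bond runs to the oxygen O8, which bears nothing else. The other molecule is a terminal alkene that carries an amidine group: the amidine carbon, with its imine nitrogen and its amino group, is joined through a methylene group to C2. C2 is the inner carbon of the alkene. It holds H2, that methylene link and a double bond to a methylene end. In this step the C2-H2 bond breaks and the O8-H2 bond forms, which hands H2 from carbon to oxygen. In the same step the C5-C2 bond forms, and C5-O8 drops to a single bond. What is new in the product is the C5-C2 bond and a hydroxyl group: O8 now bears the former H2, C5 is the carbon of a secondary alcohol, and C2 bears C5 where H2 stood.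

The two barriers told here count from the separated molecules; in this class two molecules meet at the saddle point; all at B3LYP-D3(BJ)/def2-SVP in the gas phase, the geometries and harmonic frequencies too. The energy that vibrations keep at absolute zero, the zero-point energy, differs between starting point and saddle point: that difference is added to the electronic barrier. This step has an electronic barrier of 69.8 kcal/mol; with zero-point energy it stands at 67.8 kcal/mol: a correction of -2.0 kcal/mol. 86 of this class's steps give a median correction of -2.0 kcal/mol; their middle four fifths span -2.9 kcal/mol to -1.0 kcal/mol; the step told here lies inside that range. With 2.0 kcal/mol taken off, the electronic barrier met the barrier with zero-point energy within 1.0 kcal/mol in at least four of five counted steps; the same serves for a further step of the class. 69.8 kcal/mol less 2.0 kcal/mol leaves 67.8 kcal/mol; computed: 67.8 kcal/mol; the gap, 0.0 kcal/mol, lies inside the margin.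

How often such an estimate holds was counted on some computed cases of the class; for further cases it may hold less often.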